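Whose frontier orbitals are being compared? Partner A is `C[C:8]1=[N+:2]([O-:5])CCC1`, which bears N2, O5 and C8, and partner B is `C/[CH:9]=[CH:1]\OC(F)(F)F`, which bears C1 and C9. The calculation places the HOMO of partner A at -5.5 eV at B3LYP-D3(BJ)/def2-SVP and the LUMO of partner A at -0.2 eV at B3LYP-D3(BJ)/def2-SVP. Partner B has the HOMO of partner B at -7.0 eV at B3LYP-D3(BJ)/def2-SVP and the LUMO of partner B at 0.2 eV at B3LYP-D3(BJ)/def2-SVP. Which pairing of filled and empty orbital stands closer in energy? The gap from the HOMO of partner A to the LUMO of partner B at B3LYP-D3(BJ)/def2-SVP, 5.7 eV, is smaller than the gap from the HOMO of partner B to the LUMO of partner A at B3LYP-D3(BJ)/def2-SVP, 6.8 eV.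

An orbital gap names no bond, and the structures have to be read next. The whole step as drawn is `C[C:8]1=[N+:2]([O-:5])CCC1.C/[CH:9]=[CH:1]\OC(F)(F)F>>C[C@@:8]12CCC[N:2]1[O:5][C@@H:9](C)[C@H:1]2OC(F)(F)F`. As drawn, from left to right, this step is a 1,3-dipolar cycloaddition of a nitrone to an alkene.

What can be read off the drawing? Partner A carries a five-membered ring. In it, N2 bears a formal positive charge and is joined to O5, which bears a formal negative charge. C8 carries a methyl group. In partner B, C9 carries a methyl group and C1 carries the trifluoromethoxy group. Two bonds form, C8-C1 and O5-C9. C8-N2 drops to a single bond, and C1-C9 drops to a single bond. The product holds two five-membered rings that share a bond.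

Three things remain open. How long are the new bonds at the saddle point, does one of them run ahead, and where on the path does that point lie?

The transition state has the exo shape, and its geometry shows C8-C1 at 2.18 Å and O5-C9 at 2.02 Å at the transition state. A yardstick is needed, and the path supplies C8-C1 at 1.57 Å at the product end of the path and O5-C9 at 1.43 Å. Lengths alone leave the progress of each bond unstated. By bond order is meant the Wiberg bond order in the IAO basis, by charge the IAO charge, at B3LYP-D3(BJ)/def2-SVP. The new bonds show a bond order of 0.39 for C8-C1 at the transition state and a bond order of 0.40 for O5-C9. The bonds drawn double stand at a bond order of 1.29 for C8-N2 and a bond order of 1.43 for C1-C9.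

Does one new bond run ahead? O5-C9 and C8-C1 are about equally far along at the transition state, with a synchronicity of 0.99 at the transition state. And over the whole path? Here along the path C8-C1 and O5-C9 change together, and the path runs in one stage. Where does the saddle point lie between the two ends? The saddle point is central.

Which way does charge move by that point? Partner A has given up 0.05 e of charge at the transition state, and partner B has taken up 0.05 e of charge at the transition state.

How high is the climb? Unless something else is named, barriers are counted from the complex of the two partners and given in electronic energy, in the gas phase, at ωB97M-V/def2-TZVP//B3LYP-D3(BJ)/def2-SVP. The calculation arrives at a barrier of 23.4 kcal/mol in electronic energy above the complex of the two partners at ωB97M-V/def2-TZVP//B3LYP-D3(BJ)/def2-SVP in the gas phase.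

What does it cost to bend each partner into its transition-state shape? The electronic distortion energy of partner A at B3LYP-D3(BJ)/def2-SVP in the gas phase, 19.5 kcal/mol, is larger than that of partner B, 14.4 kcal/mol. Against this cost stands an electronic interaction energy of -23.3 kcal/mol between the two distorted partners at the transition state at B3LYP-D3(BJ)/def2-SVP in the gas phase.

Where does the step end? Its balance is a reaction energy of -22.6 kcal/mol in electronic energy between the minima at the two ends of the path at ωB97M-V/def2-TZVP//B3LYP-D3(BJ)/def2-SVP in the gas phase.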